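What has to happen to the bonds in this step, `O=[S:3]1(=O)[CH2:8][CH:7]=[CH:9][C@@H:2]1OC(F)(F)F>>O=[S:3]=O.FC(F)(F)O/[CH:2]=[CH:9]\[CH:7]=[CH2:8]`?

Two bonds have to break, C8-S3 and C2-S3, and no bond is drawn between atoms that were apart on the reactant side. As drawn, from left to right, this step is a cheletropic loss of sulfur dioxide from a 3-sulfolene to a diene.

The reactant is a five-membered ring of one sulfur atom and four carbon atoms. S3 carries two oxygens, each by a double bond, and is joined in the ring to C8 and C2. C8 is a methylene carbon with two hydrogens. C2 carries one hydrogen and, through an oxygen, the trifluoromethoxy group, and it is drawn as a stereocentre. C7 and C9 each carry one hydrogen and share the ring's double bond.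

The product side has two separate molecules. One is sulfur dioxide, S3 with its two oxygens and no carbon partner. The other is an open chain of four carbons, with a methylene end at C8 and the trifluoromethoxy group on C2 at the other end. In that chain C8-C7 rises to a double bond and C9-C2 rises to a double bond, while C7-C9 drops to a single bond. The oxygen on C2 and the carbon C7 are drawn cis across the new double bond at C2, and the stereocentre at C2 is gone.

By reaction energy is meant the difference between the separate, relaxed molecules of the two sides; electronic energies in the gas phase are used throughout; both levels are run on one set of geometries, from B3LYP-D3(BJ)/def2-SVP. From B3LYP/def2-SVP to B3LYP-D3(BJ)/def2-SVP this step's reaction energy goes from -7.5 kcal/mol to 0.4 kcal/mol; that is a shift of +7.9 kcal/mol; the reaction energy's sign turns between the two levels. Within the class, over 493 counted steps, shifts run from +6.3 kcal/mol to +10.1 kcal/mol in eight cases of ten, with a median of +7.6 kcal/mol; this step, one of those counted, lies inside that span. On a further step of the class, the estimate of the reaction energy at B3LYP-D3(BJ)/def2-SVP is the value at B3LYP/def2-SVP plus 7.6 kcal/mol, usually to within 2.5 kcal/mol (how far that span reaches from its median); it is the shift's spread that the margin measures: how near either level comes to the true value is another matter. This step by the rule: -7.5 kcal/mol plus 7.6 kcal/mol comes to 0.1 kcal/mol, against 0.4 kcal/mol at B3LYP-D3(BJ)/def2-SVP, 0.3 kcal/mol away, inside the margin.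

How often such an estimate holds was counted on some computed cases of the class; for further cases it may hold less often.

With the geometries unchanged, a better level, ωB97M-V/def2-TZVP, gives this step a reaction energy of +10.5 kcal/mol.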